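On seeing `c1cc(F)ccc1N[C@@H](CC=C)[c:4]1[cH:3][c:9](ccc1)OCC.[CH3:1]>>C=CC[C@@H]([C:4]1=CC=C[C:9]([C@@H:3]1[CH3:1])OCC)Nc1ccc(F)cc1`, the forecaster thought of a methyl radical meeting a plain aromatic ring. As drawn, the step is an attack of a small carbon radical at a carbon of a six-membered aromatic ring. The new bond is C3-C1. In the six-membered ring C3 stands between C4, which bears the side chain with the nitrogen, and C9, which bears the ethoxy group. In the product as drawn C3 carries the methyl group and its hydrogen, C9-C3 and C4-C3 drop to single bonds, and C9 holds the unpaired electron.

The forecaster reasoned that the ethoxy oxygen should give the developing radical some help. It thought the carbon substituent on the other side should help slightly too. The forecaster judged that such help would be small at an early transition state. It thought polar effects would add little, since the methyl radical would be nearly neutral in polarity. The forecaster expected the cost of two flanking groups to cancel the electronic help roughly. The electronic part of the barrier should therefore stay close to that for a plain ring. Bringing two molecules into one should cost translational and rotational entropy, and the forecaster expected some relief from soft modes at the transition state. The forecaster reasoned that these two parts would give the free energy barrier. The forecaster expected an early transition state, since the addition should release energy. The forming C3-C1 bond should be long there.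

Now to the calculation. Barriers start from the separated molecules, as gas-phase free energy (298 K, 1 atm, Grimme's treatment of low modes). The origin of both energies and geometries is the neural network potential OrbMol v2.

Addition at C3 has a barrier that comes to 17.9 kcal/mol. The blind forecast of 18.0 kcal/mol for the barrier came out 0.1 kcal/mol too high. The step as a whole carries a -6.0 kcal/mol reaction energy between the separated, relaxed molecules of both sides. The path started from one starting conformer.

The ring bonds at C3 show C9-C3 at 1.40 Å at the reactant end and a C4-C3 distance of 1.38 Å at the reactant end. The same two bonds then show C9-C3 of length 1.41 Å at the transition state and a C4-C3 distance of 1.41 Å in the transition structure. Their third pair of values is a C9-C3 distance of 1.50 Å at the product end of the path and a C4-C3 distance of 1.51 Å at the path's product end. For the new bond the computation shows C3-C1 at 1.55 Å at the path's product end and a C3-C1 distance of 2.20 Å at the transition state. The forecast of 2.28 Å for C3-C1 turned out 0.08 Å too long. The potential imitates ωB97M-V/def2-TZVPD. A fit to DFT on steps of this kind raised the energy of the separated reactants by four tenths of a kcal/mol.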